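Problem. Take the rearrangement `C[C@@H:3]1[CH:1]=[C:7]1[N:5]=[C:6]=[CH2:2]>>C[C@H:3]([C:7]#[CH:1])[CH2:2][C:6]#[N:5]`, in which one molecule gives one molecule. How high is the barrier, and how long are C3-C1, N5-C7 and C3-C2 at the transition state? The convention for the answer: what follows is electronic energy at B97-D3/def2-mSVP in the gas phase wherever nothing else is named, with each barrier counted from the reactant as the data set optimised it. The saddle point and the energies at B97-D3/def2-mSVP come from the data set of Grambow, Pattanaik and Green, which checked that the motion of the imaginary mode fits the bonds that change and reports no path followed down from the saddle point; ours, on the data set's geometries, are the bond orders, the charges and any energy named at B3LYP-D3(BJ)/def2-SVP. The data set lists this step in the opposite direction: the side told here as the reactant is the one that it lists as the product, and the barrier told here is counted from the data set's own energies of the saddle point and of that side.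

Solution. What has to be known at the outset is what the drawn structures demand. The reactant `[CH2:2]=[C:6]=[N:5][C:7]1=[CH:1][C@H:3]1C` holds a ring of three carbons, C3, C1 and C7, with a double bond between C1 and C7 and a methyl group on C3. C7 carries the nitrogen N5, which is doubly bonded to C6, and C6 is doubly bonded to the methylene carbon C2. In the product `[CH:1]#[C:7][C@@H:3](C)[CH2:2][C:6]#[N:5]` the small ring is gone. C3 bears an ethynyl group made of C7 and C1, and a methylene C2 that carries the cyano group made of C6 and N5. So C3-C1 breaks, N5-C7 breaks, and C3-C2 forms. The six atoms C3, C1, C7, N5, C6 and C2 make up a ring of six at the transition state.

What would one say about the barrier with only the structures in hand? The forecaster reasoned that the opening of the small ring and the making of two triple bonds should stabilise the transition state. The forecaster thought that C2 would attack C3 as the ring bond stretched, and that the methyl group would steady positive character on C3. It reasoned that the breaking of N5-C7 would be helped by the growing triple bonds. The barrier was expected to be moderate.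

How high is it, then? The calculation gives a 43.2 kcal/mol barrier in electronic energy at B97-D3/def2-mSVP in the gas phase (above the reactant as the data set optimised it). On the barrier: the blind forecast of 30.0 kcal/mol for the barrier in electronic energy at B97-D3/def2-mSVP in the gas phase (above the reactant as the data set optimised it) was 13.2 kcal/mol too low. What does the product side look like in energy? The calculation gives a -36.7 kcal/mol reaction energy in electronic energy at B97-D3/def2-mSVP in the gas phase (between the two sides as the data set optimised them). The way back meets a reverse barrier in electronic energy at B97-D3/def2-mSVP in the gas phase (above the product as the data set optimised it) that comes to 79.9 kcal/mol.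

Is the structure a genuine saddle point? The calculation gives a single imaginary frequency of 526i cm-1.

Now the geometry. The forecaster expected the ring bond to be substantially broken at the transition state, and it expected the new carbon-carbon bond to be still long. What are the reference lengths? The calculation gives C3-C1 measuring 1.53 Å in the reactant as the data set optimised it and N5-C7 measuring 1.38 Å. On the other side it gives C3-C2 measuring 1.56 Å in the product as the data set optimised it. The saddle point shows lengths of 2.20 Å for C3-C1 and 1.64 Å for N5-C7 and 2.35 Å for C3-C2 at the transition state. On the ring bond: the forecast of 2.08 Å for C3-C1 was 0.12 Å too short, which counts as a hit. On the new bond: the forecast of 2.30 Å for C3-C2 was 0.05 Å too short, which counts as a hit.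

Lengths alone do not say how much bonding is left, so a second measure is needed. Its definition: charges are IAO charges and bond orders are Wiberg bond orders in the IAO basis, at B3LYP-D3(BJ)/def2-SVP on the data set's geometries. The calculation gives a C3-C1 bond order of 0.47 at the transition state, an N5-C7 bond order of 0.69 and a C3-C2 bond order of 0.32. On the two breaking bonds: the bond order of C3-C1 at the transition state, 0.47, is smaller than that of N5-C7, 0.69. On how far each has come: C3-C1 has made 51% of its change in bond order at the transition state, and N5-C7 has made 37% of its change in bond order. For the new bond, C3-C2 has made 33% of its change in bond order. On the nitrogen bond and the new bond: N5-C7 and C3-C2 are about equally far along at the transition state. What of the three as a group? The calculation finds that on average the three forming and breaking bonds stand at 41% of their change in bond order at the transition state, and this is a central transition state.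

Does positive charge gather on C3? The calculation gives -0.11 e on C3 in the reactant as the data set optimised it and -0.07 e on C3 at the transition state.

Answer: a barrier of 43.2 kcal/mol in electronic energy at B97-D3/def2-mSVP in the gas phase (above the reactant as the data set optimised it); C3-C1 at 2.20 Å and N5-C7 at 1.64 Å and C3-C2 at 2.35 Å at the transition state.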